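The ring of atoms in which the bonds change here has six members at the saddle point, in a boat, and you can read them off the reaction as drawn: `CO[B:1](OC)[CH2:9]/[CH:7]=[CH:3]/Cl.FC(F)[CH:4]=[O:8]>>CO[B:1](OC)[O:8][C@H:4](C(F)F)[C@@H:3](Cl)[CH:7]=[CH2:9]`. The step drawn here, read from left to right, is an allylboration of an aldehyde. What are the two molecules? The boron compound carries B1, with two methoxy groups on it and the methylene carbon C9 as its third substituent. C9 is bonded to C7, and C7 is double-bonded to C3, which bears a chlorine atom and a hydrogen. The other molecule is an aldehyde: its carbonyl carbon C4 bears a hydrogen and a difluoromethyl group, and its carbonyl oxygen is O8. Which bonds change? C3-C4 forms, joining the chlorine-bearing alkene carbon to the carbonyl carbon. B1-O8 forms, joining boron to the carbonyl oxygen. C9-B1 breaks. C7-C9 rises to a double bond, C3-C7 drops to a single bond, and O8-C4 drops to a single bond. And what do you get? Boron now bears three oxygen atoms, O8 and those of the two methoxy groups. C3 now bears the chlorine, a hydrogen and a terminal vinyl group, and C4 bears O8, a hydrogen and the difluoromethyl group. C3 and C4 are stereocentres as drawn. Both barriers count from the separated molecules, at B3LYP-D3(BJ)/def2-SVP, with geometries and harmonic frequencies of that level, as ideal gases at 298.15 K and 1 atm each; in this class two molecules meet at the saddle point. The Gibbs free energy of activation is the electronic barrier plus the changes in zero-point energy and thermal enthalpy, plus the entropy term, which is minus the temperature times the change in entropy. For this step the calculation gives 4.9 kcal/mol in electronic energy and 21.7 kcal/mol in free energy: its correction is +16.8 kcal/mol. Taken alone the entropy term amounts to +16.6 kcal/mol; joining two freely moving molecules into one unit at the saddle point trades translation and rotation for vibration. Among 56 steps of this class the correction runs from +16.3 kcal/mol to +18.2 kcal/mol in four cases of five, with +17.2 kcal/mol as its median; the step told here lies inside that range. The rule to carry over: electronic barrier plus 17.2 kcal/mol gives the barrier in free energy, within 1.0 kcal/mol for at least four in five counted steps. 4.9 kcal/mol plus 17.2 kcal/mol makes 22.1 kcal/mol; computed: 21.7 kcal/mol; the gap, 0.4 kcal/mol, lies inside the margin. B3LYP-D3(BJ)/def2-SVP puts this step's electronic barrier too low: on the same geometries ωB97M-V/def2-TZVP gives 12.9 kcal/mol.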